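I start with what is drawn. The reactant is `[H]/N=c1\onc[cH:9][cH:4]1`. It is a six-membered ring. Oxygen and nitrogen sit side by side in it. One ring carbon carries an exocyclic imine, and C4 is the ring carbon next to that imine carbon. C4 bears one hydrogen. C9 is joined to C4 and bears H9. On its other side C9 is joined to the carbon that leads on to the ring nitrogen.

Now the product, `[H]/N=C1\O[N-]C=[C+:9][CH2:4]1`. H9 has changed carbons. C9-H9 breaks. C4-H9 forms. C4 now carries two hydrogens. C9 is drawn with a positive formal charge, and the ring nitrogen with a negative one. The ring stays closed, and the heavy atoms keep their neighbours. C4, C9 and H9 make a ring of three atoms at the transition state. I take that as my picture: one hydrogen crossing between two neighbouring carbons.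

What would one expect from the structures alone? The forecaster pictured the hydrogen bridging the two carbons. It reasoned that in such a bridge neither bond could run ahead, so the two bonds should change together. The forecaster argued that the product would lie above the reactant, so the transition state should sit late. The forecaster judged that shifts of this kind on unsaturated carbons would be costly, and it guessed its barrier on that ground. It expected the charge separation to develop continuously with the migration. The forecaster thought no hidden intermediate would appear, so the path should run in one stage.

I need conventions now. For what comes next, energies are given in electronic energy at B3LYP-D3(BJ)/def2-SVP in the gas phase, unless something else is named, and a barrier is counted from the minimum at the reactant end of the path. Also, bond orders are Wiberg bond orders in the IAO basis and charges are IAO charges.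

I walk the path from the reactant end. My question is where H9 stands between its two carbons at the top. The calculation gives the answer: at 51% of the stretch of the path in which the bonds change the electronic energy at B3LYP-D3(BJ)/def2-SVP in the gas phase is 85.4 kcal/mol above the minimum at the reactant end of the path, with C4-H9 at 1.24 Å (bond order 0.55), C9-H9 at 1.41 Å (0.33). That point is the saddle. For the height of the climb the calculation gives a barrier of 85.4 kcal/mol in electronic energy above the minimum at the reactant end of the path at B3LYP-D3(BJ)/def2-SVP in the gas phase. Beside it I set a barrier of 81.0 kcal/mol in electronic energy above the minimum at the reactant end of the path at ωB97M-V/def2-TZVP//B3LYP-D3(BJ)/def2-SVP in the gas phase. On the height: the blind forecast of 75.0 kcal/mol for the barrier in electronic energy above the minimum at the reactant end of the path at B3LYP-D3(BJ)/def2-SVP in the gas phase came out 10.4 kcal/mol too low.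

On the position of the saddle: the blind forecast that the transition state would be late holds: judged by how far the bond changes have come, the transition state is late.

Next I look past the top. What do the two bonds to H9 look like close to the product end, and where does the energy stand there? According to the calculation, at 94% of the stretch of the path in which the bonds change the electronic energy at B3LYP-D3(BJ)/def2-SVP in the gas phase is 80.6 kcal/mol above the minimum at the reactant end of the path, with C4-H9 at 1.13 Å (bond order 0.83), C9-H9 at 1.91 Å (0.07).

Two questions remain. Does the path hold anything besides this one crossing? On that: the blind forecast that the path would run in one stage holds: the path has a single stage. And the sequence of the two bonds to H9? On that: the forecast that the two bonds would change together along the path is left without a verdict here.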